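`C1CC[C:7]([CH3:6])([O:4][CH:5]=[O:8])C1`

Two groups sit on the reacting carbon C7 of `[CH3:6][C:7]1([O:4][CH:5]=[O:8])CCCC1`: a methyl group, C6, and a formate group attached through its oxygen O4. C7 belongs to a five-membered carbocycle, its two remaining bonds run to ring methylene groups, and it bears no hydrogen. C6 bears three hydrogens, and H6 names the one that moves. The formate group runs from O4 to C5, which bears one hydrogen, and ends in the carbonyl oxygen O8, double-bonded to C5 and bearing no hydrogen. The reaction as drawn is `C1CC[C:7]([CH3:6])([O:4][CH:5]=[O:8])C1>>C1CC[C:7](=[CH2:6])C1.[O:4]=[CH:5][OH:8]`. The step drawn here, read from left to right, is an ester pyrolysis (syn elimination of an acid from a carboxylic or carbonic ester). Two bonds break in this step, H6-C6 and C7-O4, and one bond forms, H6-O8. C6-C7 rises to a double bond. O4-C5 rises to a double bond, and C5-O8 drops to a single bond. The hydrogen on C5 stays on C5, and the two unnamed hydrogens on C6 stay on C6. The bonds of the carbocycle are absent from the list of changes, and so are the hydrogens of its methylene groups. At the saddle point the reacting atoms form a ring of six atoms; read around that ring, they are H6, C6, C7, O4, C5 and O8. The products are methylenecyclopentane, `[CH2:6]=[C:7]1CCCC1`, and formic acid, `[O:4]=[CH:5][OH:8]`, whose hydroxyl group is new: O8 now bears the former H6. In this class one molecule passes through the saddle point; level, geometries and harmonic frequencies: B3LYP-D3(BJ)/def2-SVP, gas phase; both barriers count from the reactant at its lowest located minimum. The energy that vibrations keep at absolute zero, the zero-point energy, differs between starting point and saddle point: that difference is added. A correction of -4.5 kcal/mol leads from 39.9 kcal/mol in electronic energy to 35.4 kcal/mol with zero-point energy. 208 reactions counted for the class: a median correction of -4.7 kcal/mol, four in five between -5.1 kcal/mol and -4.2 kcal/mol. A margin of 0.5 kcal/mol around the electronic barrier less 4.7 kcal/mol took in at least four in five of these reactions: keep it for a further reaction. Here: 35.2 kcal/mol with the median correction, 35.4 kcal/mol by the calculation: 0.2 kcal/mol apart, inside the margin.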